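Start with what is drawn: `Br/[CH:9]=[CH:8]/[CH:6]=[CH2:3].Fc1cc(F)cc(C[CH:1]=[O:4])c1>>Fc1cc(F)cc(C[C@H:1]2[C@H:9](Br)[CH:8]=[CH:6][CH2:3][O:4]2)c1`. C9-C1 and C3-O4 are the two bonds that form, and a six-membered ring closes with the oxygen inside it. In the drawn product, C8-C6 is the double bond, while C9-C8, C6-C3 and C1-O4 are single. C1 is the carbonyl carbon of the aldehyde `O=CCc1cc(F)cc(F)c1`, and it carries a hydrogen and a methylene group leading to the difluorophenyl ring. C3 is a bare methylene end of the diene. The bromine sits on C9, directly on an atom that gains a bond in this step. The hydrogen member differs in one group alone: its diene is `[CH2:9]=[CH:8][CH:6]=[CH2:3]`, with hydrogen on C9 in place of bromine.

What can a single atom at that position do to the barrier? The structures alone offer only an expectation. The forecaster reasoned that bromine on a diene end would pull electron density through the sigma framework and give back less by lone-pair donation. It reasoned that the diene would then be a poorer partner for the carbonyl. The forecaster expected the bromine to press against the hydrogen and the benzyl group on C1 as the new bond contracted. The forecaster concluded that the hydrogen member would have the lower barrier and that a gap of definite size would separate the two.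

For the energies, unless something else is named, an energy here is an electronic energy at ωB97M-V/def2-TZVP on geometries from B3LYP-D3(BJ)/def2-SVP in the gas phase and a barrier is counted from the separated molecules. The blind forecast that the hydrogen member would have the lower barrier does not hold: the barrier in electronic energy above the separated molecules at ωB97M-V/def2-TZVP//B3LYP-D3(BJ)/def2-SVP in the gas phase for the bromo member, 23.2 kcal/mol, is lower than that for the hydrogen member, 24.3 kcal/mol. The blind forecast of 2.0 kcal/mol for the gap by which the hydrogen member would lie below the other, both barriers taken in electronic energy above the separated molecules at ωB97M-V/def2-TZVP//B3LYP-D3(BJ)/def2-SVP in the gas phase, came out 3.1 kcal/mol too large. From one member to the other, the barrier in electronic energy above the separated molecules at ωB97M-V/def2-TZVP//B3LYP-D3(BJ)/def2-SVP in the gas phase of the bromo member lies 1.1 kcal/mol below that of the hydrogen member.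

A barrier is one number, and it says nothing yet about the transition state itself. Two distances can be checked there, one for each new bond. The bromine stands on C9. The bond to ask about now is C9-C1. How long is it in each member? C9-C1 at the transition state of the hydrogen member, 2.05 Å, is shorter than that bond at the transition state of the bromo member, 2.10 Å. And what of C3-O4, at the far end of the diene? C3-O4 at the transition state of the bromo member, 1.99 Å, is shorter than that bond at the transition state of the hydrogen member, 2.05 Å.

Distances between different pairs of atoms need a common measure. How far has each bond come? The bond orders are of Wiberg's kind, in the IAO basis, at B3LYP-D3(BJ)/def2-SVP. In these terms, the two members are about the same in the share of its change in bond order that C9-C1 has made and the share of its change in bond order that C3-O4 has made, all at the transition state. And where do the two saddle points stand on their paths? The transition state is central in both members.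

Where does the step end? The reaction energy in electronic energy between the separate, relaxed molecules of the two sides at ωB97M-V/def2-TZVP//B3LYP-D3(BJ)/def2-SVP in the gas phase for the bromo member, -31.8 kcal/mol, is lower than that for the hydrogen member, -29.2 kcal/mol.

Does the gap between the barriers hang on the method? The barrier in electronic energy above the separated molecules at B3LYP-D3(BJ)/def2-SVP in the gas phase for the hydrogen member, 18.4 kcal/mol, is higher than that for the bromo member, 16.9 kcal/mol.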